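`C1COC([C:4]#[N+:2][S-:7])O1.C1C[C:1](=[O:8])C1`

Two bonds have to be made, C4-O8 and S7-C1, and none has to be broken outright in `C1COC([C:4]#[N+:2][S-:7])O1.C1C[C:1](=[O:8])C1>>C1C[C:1]2(C1)[S:7][N:2]=[C:4](C1OCCO1)[O:8]2`. Two other links change in the drawing: C4-N2 is a triple bond on the left and a double bond on the right, and O8-C1 drops to a single bond.

On the left, N2 stands between S7 and C4. S7 carries the negative formal charge and N2 the positive one. C4 carries a ring that is drawn alike on both sides. That ring has five members, two of them oxygen. The other partner is cyclobutanone, whose ring has four carbon atoms. C1 is its carbonyl carbon and O8 its carbonyl oxygen.

The new bonds join the two ends of the chain S7, N2, C4 to the two atoms of the carbonyl group: C4 goes to O8, and S7 goes to C1. Read round the right-hand side, the atoms run C1, S7, N2, C4, O8 and back to C1. The new ring of the product has five members. C1 is shared by two rings there. On the right, no atom carries a formal charge.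

As drawn, from left to right, this step is a 1,3-dipolar cycloaddition of a nitrile sulfide to a carbonyl group.

The bonds to watch from here on are C4-O8 and S7-C1, the two that are new. Energies and bond orders need a common footing. Throughout, energies are given in electronic energy at B3LYP-D3(BJ)/def2-SVP in the gas phase and a barrier is counted from the complex of the two partners, unless something else is named. Bond orders are Wiberg bond orders in the IAO basis.

How far apart are C4 and O8, and S7 and C1, at the first point we look at? The point at 23% of the stretch of the path in which the bonds change has an electronic energy at B3LYP-D3(BJ)/def2-SVP in the gas phase of 11.0 kcal/mol above the complex of the two partners, with 2.22 Å for C4-O8 (bond order 0.10), 2.74 Å for S7-C1 (0.17).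

How high does the path reach at the transition state? The calculation gives a barrier of 15.0 kcal/mol at B3LYP-D3(BJ)/def2-SVP in the gas phase, in electronic energy, above the complex of the two partners. Beside it stands a barrier of 15.3 kcal/mol at ωB97M-V/def2-TZVP//B3LYP-D3(BJ)/def2-SVP in the gas phase, in electronic energy, above the complex of the two partners.

Where does that transition state lie along the way? The transition state lies at 47% of the stretch of the path in which the bonds change.

How far have the bond changes come there? Judged by how far the bond changes have come at the transition state, 35% on average (under 40% early, over 60% late), the transition state is early; the per cent of the stretch says where it lies on the way, which is another measure. The path has a single stage.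

Where do C4-O8 and S7-C1 stand at a point on the far side of the transition state? The point at 76% of the stretch of the path in which the bonds change has an electronic energy at B3LYP-D3(BJ)/def2-SVP in the gas phase of 0.6 kcal/mol above the complex of the two partners, with 1.57 Å for C4-O8 (bond order 0.80), 2.29 Å for S7-C1 (0.71). The path goes on beyond the point at 76% of that stretch: the energy there is still 21.7 kcal/mol above the minimum at the product end of the path. The calculation assigns the step a reaction energy of -21.1 kcal/mol at B3LYP-D3(BJ)/def2-SVP in the gas phase, in electronic energy, between the minima at the two ends of the path. On the same geometries the more reliable ωB97M-V/def2-TZVP gives this step a reaction energy of -30.5 kcal/mol.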